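Groups first, on this drawing: `COc1cccc([C@@H:3]2[CH:5]=[CH:8][CH2:2][S@:6](=O)[O:9]2)c1>>COc1cccc(/[CH:3]=[CH:5]/[CH:8]=[CH2:2])c1.O=[S:6]=[O:9]`. C3 carries the aryl ring, and the methoxy group stands meta to the ring carbon bonded to C3. C2 is a plain methylene bonded to S6. C3 is bonded to O9, which links it to S6, and S6 also bears a second oxygen. C5 and C8 are the two alkene carbons between C3 and C2.

As drawn, from left to right, this step is a retro-hetero-Diels-Alder loss of sulfur dioxide from a sultine to a diene.

The six-membered sultine ring opens here. C2-S6 and C3-O9 break. C2-C8 and C5-C3 rise to double bonds, C8-C5 drops to a single bond, and O9-S6 rises to a double bond in the leaving sulfur dioxide.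

What would one expect from the substituents? The forecaster reasoned that stretching C3-O9 would build positive character at the benzylic carbon, which the arene would delocalize. The forecaster judged that the electronegative departing oxygen would accommodate the heterolytic part of this cleavage well. The forecaster thought the meta methoxy group would neither help nor hurt much. C2 as a plain methylene should get no such help, so C2-S6 would lag behind. The forecaster concluded that C3-O9 would be clearly further along than C2-S6 at the transition state. The forecaster guessed a length for each of these bonds there. The forecaster argued that the gain of conjugation between the new diene and the arene would keep the electronic barrier down.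

Now the path itself. The path runs in one stage. The starting lengths are C2-S6 at 1.85 Å at the reactant end of the path and C3-O9 at 1.45 Å. How stretched is each breaking bond at the saddle point? The optimised transition state has lengths of 2.18 Å for C2-S6 and 1.97 Å for C3-O9 at the transition state. The forecast of 2.35 Å for C2-S6 is 0.17 Å longer than the calculated value. The forecast of 2.15 Å for C3-O9 is 0.18 Å longer than the calculated value.

On to bond orders: the bond orders are of Wiberg's kind, in the IAO basis and the charges are IAO charges, at B3LYP-D3(BJ)/def2-SVP. The bond order of C2-S6 at the transition state, 0.48, is larger than that of C3-O9, 0.40. As progress, C2-S6 has covered 45% of the way to its product bond order at the transition state, and C3-O9 has covered 57% of the way to its product bond order. The blind forecast that C3-O9 would be further along than C2-S6 at the transition state has the numbers leaning in its favour: they put C3-O9 ahead, though not by enough on every measure for a firm call. Along the carbon chain, the saddle point has C2-C8 with a bond order of 1.30 at the transition state, C5-C3 with a bond order of 1.31 and C8-C5 with a bond order of 1.53. The link between sulfur and its departing partner shows O9-S6 with a bond order of 1.07. On average the two breaking bonds stand at 51% of their change in bond order, and the saddle point is central.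

Now the climb: energies are given in electronic energy at ωB97M-V/def2-TZVP//B3LYP-D3(BJ)/def2-SVP in the gas phase, unless something else is named, and a barrier is counted from the minimum at the reactant end of the path. The calculation gives a barrier of 19.5 kcal/mol in electronic energy above the minimum at the reactant end of the path at ωB97M-V/def2-TZVP//B3LYP-D3(BJ)/def2-SVP in the gas phase. The blind forecast of 22.0 kcal/mol for the barrier in electronic energy above the minimum at the reactant end of the path at ωB97M-V/def2-TZVP//B3LYP-D3(BJ)/def2-SVP in the gas phase lies 2.5 kcal/mol over the calculated value. Where does the step end? It closes with a reaction energy in electronic energy between the minima at the two ends of the path at ωB97M-V/def2-TZVP//B3LYP-D3(BJ)/def2-SVP in the gas phase that comes to 3.2 kcal/mol.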